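A: Start with `O=[N+]([O-])/[CH:5]=[CH:3]\[CH:8]=[CH:1]/[CH:4]=[C:2]=O>>O=[N+]([O-])[C@@H:5]1[C:2](=O)[CH:4]=[CH:1][CH:8]=[CH:3]1`. C2-C5 forms and closes the ring, and no bond breaks as drawn. C3-C5, C1-C8 and C2-C4 each drop to a single bond, while C4-C1 and C8-C3 each rise to a double bond. The product drawn out is `O=C1C=CC=C[C@@H]1[N+](=O)[O-]`, a six-membered ring.

B: That is the nitro member. What is the other one?

A: The other is `CCOC(=O)/[CH:5]=[CH:3]\[CH:8]=[CH:1]/[CH:4]=[C:2]=O>>CCOC(=O)[C@H:5]1[CH:3]=[CH:8][CH:1]=[CH:4][C:2]1=O`, the ethoxycarbonyl member. The chain and the labels stay, and the ethoxycarbonyl group stands where the nitro group stood. The one change sits on C5, an atom that gains a bond.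

B: Does the group touch the new bond directly?

A: Yes. C5 is one of its two ends, and C2 is the other.

B: Then three questions. What does the swap do to the barrier? What charge does C5 hold at each transition state? And does C2, at the other end of the new bond, respond at all?

A: The barrier comes in here. For the energies, barriers are counted from the minimum at the reactant end of the path; unless something else is named they are given in electronic energy, in the gas phase, at ωB97M-V/def2-TZVP//B3LYP-D3(BJ)/def2-SVP. From the ethoxycarbonyl member to the nitro member the barrier in electronic energy above the minimum at the reactant end of the path at ωB97M-V/def2-TZVP//B3LYP-D3(BJ)/def2-SVP in the gas phase goes up by 2.2 kcal/mol, from 12.5 kcal/mol to 14.7 kcal/mol.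

B: Where do the two saddle points lie on the path?

A: For what comes next, bond orders are Wiberg bond orders in the IAO basis and charges are IAO charges, at B3LYP-D3(BJ)/def2-SVP. The transition state is early in both members. The ethoxycarbonyl transition state has the s-cis shape: the non-reacting carbonyl group on C5 has its oxygen on the same side of its bond to C5 as the double bond C3-C5.

B: Now the atom that carries the group. What does C5 hold?

A: In the calculation, the charge on C5 at the transition state of the nitro member, -0.19 e, is more positive than that at the transition state of the ethoxycarbonyl member, -0.26 e.

B: And C2, at the other end of the forming bond?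

A: There the charge on C2 at the transition state of the ethoxycarbonyl member, 0.41 e, and that at the transition state of the nitro member, 0.42 e, are about the same.

B: Where does the step end?

A: For the whole step, the reaction energy in electronic energy between the minima at the two ends of the path at ωB97M-V/def2-TZVP//B3LYP-D3(BJ)/def2-SVP in the gas phase for the ethoxycarbonyl member, -26.4 kcal/mol, and that for the nitro member, -26.0 kcal/mol, are about the same.

B: One last look. How do the barriers read at the level of the geometries?

A: The calculation there shows a barrier of 10.5 kcal/mol in electronic energy above the minimum at the reactant end of the path at B3LYP-D3(BJ)/def2-SVP in the gas phase for the ethoxycarbonyl member. Beside it stands a barrier of 12.7 kcal/mol in electronic energy above the minimum at the reactant end of the path at B3LYP-D3(BJ)/def2-SVP in the gas phase for the nitro member.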